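The forecaster's first thought on seeing the two sides was that they should be almost the same molecule. The step is drawn as `CCS[C:5](=O)[O:8]/[C:1](C)=[CH:7]\[C:4](CC)=[O:6]>>CCS[C:5](=O)[O:6]/[C:4](CC)=[CH:7]\[C:1](C)=[O:8]`. The step drawn here, read from left to right, is a 1,5-shift of an acyl group between the two oxygens of an enol ester of a 1,3-dicarbonyl compound.

Take the left side and walk along it with a finger. C5 carries the ethylthio group and its own carbonyl oxygen, and it is bonded to O8. O8 sits on C1, the carbon with the methyl group. C1 is double-bonded to C7, C7 is joined to C4, and C4 carries the ethyl group and the ketone oxygen O6. On the right side C5 sits on O6, C4 is double-bonded to C7, and C1 has become the ketone carbon with O8 as its oxygen. The chain from O8 through C1, C7 and C4 to O6 links the two oxygens, so both ends of the move lie in one molecule. O6-C5 forms and O8-C5 breaks. C4-C7 rises to a double bond and C1-O8 rises to a double bond, while O6-C4 drops to a single bond and C7-C1 drops to a single bond.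

The forecaster reasoned that a methyl and an ethyl group should hardly tell the two ends apart. It concluded that neither side would have a strong pull. The forecaster expected a central transition state for that reason. The forecaster pictured C5 flanked by O6 and O8 at that point. It guessed one and the same distance for both partial bonds. The forecaster reasoned that donation from the ethylthio group would make C5 a poorer target for O6. A genuine ester bond would have to break, and the geometry would force C5 out of conjugation with its carbonyl partners. The forecaster concluded that these costs would keep the barrier from being low.

Now to the calculated path. The path has a single stage. The saddle point on it has a single imaginary frequency of 348i cm-1.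

Take the bond that has to go. The calculation starts it as O8-C5 at 1.37 Å at the reactant end of the path, and the optimised saddle point has O8-C5 at 1.64 Å at the transition state. The forecast of 1.95 Å for O8-C5 came out 0.31 Å too long.

Now the bond that has to appear. The path ends with O6-C5 at 1.37 Å at the product end of the path, and the saddle point has O6-C5 at 1.70 Å at the transition state. The forecast of 1.95 Å for O6-C5 came out 0.25 Å too long. Side by side, O6-C5 at the transition state, 1.70 Å, is longer than O8-C5, 1.64 Å.

Distances are only one way of reading the saddle point, and a chemist who draws arrows will want to know how far each bond has come. By bond order is meant the Wiberg bond order in the IAO basis, by charge the IAO charge, at B3LYP-D3(BJ)/def2-SVP. The two bonds at C5 show a bond order of 0.51 for O6-C5 at the transition state and a bond order of 0.57 for O8-C5. The carbon frame between the oxygens carries a bond order of 1.34 for C4-C7 and a bond order of 1.38 for C7-C1. The two carbon-oxygen bonds of that frame show a bond order of 1.35 for C1-O8 and a bond order of 1.39 for O6-C4.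

The motion across the saddle point comes next. O6-C5 makes up 54% of the stretching of the two forming and breaking bonds in the imaginary mode, and O8-C5 makes up 46% of the stretching of the two forming and breaking bonds in the imaginary mode.

Then the charges on the three atoms at the centre of the move. The arriving oxygen O6 has a charge of -0.42 e on O6 at the reactant end of the path, then a charge of -0.36 e on O6 at the transition state. The departing oxygen O8 has a charge of -0.32 e on O8 at the reactant end of the path, then a charge of -0.35 e on O8 at the transition state. The migrating carbon C5 has a charge of 0.40 e on C5 at the reactant end of the path, then a charge of 0.42 e on C5 at the transition state.

How far along the path does the saddle point stand? O6-C5 has covered 51% of the way to its product bond order, and O8-C5 has covered 43% of the way to its product bond order. On average the two forming and breaking bonds stand at 47% of their change in bond order. The blind forecast that the transition state would be central holds: the transition state is central.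

That leaves the energies, the figures a chemist planning with this step would turn to. The level is B3LYP-D3(BJ)/def2-TZVP//B3LYP-D3(BJ)/def2-SVP in the gas phase and the energies are given in free energy (low modes after Grimme, 1 M), unless something else is named; a barrier is counted from the reactant at its lowest located minimum. The two sides of the step are separated by a 0.2 kcal/mol reaction energy in free energy (low modes after Grimme, 1 M) between the separate, relaxed molecules of the two sides at B3LYP-D3(BJ)/def2-TZVP//B3LYP-D3(BJ)/def2-SVP in the gas phase. The climb to the transition state comes out as a barrier of 18.0 kcal/mol in free energy (low modes after Grimme, 1 M) above the reactant at its lowest located minimum at B3LYP-D3(BJ)/def2-TZVP//B3LYP-D3(BJ)/def2-SVP in the gas phase. The blind forecast of 31.0 kcal/mol for the barrier in free energy (low modes after Grimme, 1 M) above the reactant at its lowest located minimum at B3LYP-D3(BJ)/def2-TZVP//B3LYP-D3(BJ)/def2-SVP in the gas phase came out 13.0 kcal/mol too high.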